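`CC[N+:3]#[C-:8].C[c:5]1[n:6][n:11][c:10](C)[n:7][n:1]1`

At the reactant end of the path stand two separate molecules: an isocyanide that carries an ethyl group on N3, and a six-membered ring of four nitrogen atoms and two carbon atoms, with a methyl group on each carbon. The step as drawn is `CC[N+:3]#[C-:8].C[c:5]1[n:6][n:11][c:10](C)[n:7][n:1]1>>CC/[N:3]=[C:8]1\[C@:5]2(C)[N:6]=[N:11][C@@:10]1(C)[N:7]=[N:1]2`. The step drawn here, read from left to right, is a [4+1] cycloaddition of an isocyanide to a 1,2,4,5-tetrazine.

Start with the left side. In the isocyanide, C8 is the terminal carbon and N3 is its one neighbour; the drawing puts a formal negative charge on C8 and a formal positive charge on N3. Going round the ring, the atoms run C5, N6, N11, C10, N7, N1 and back to C5. C5 and C10 therefore stand opposite each other, with a pair of nitrogen atoms between them on each side.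

Now the right side. C8 is bonded to C5 and to C10, so two bonds form, C8-C5 and C8-C10, and a single carbon atom bridges the two opposite corners of the old ring. Each of C5 and C10 now has four neighbours: its methyl group, C8 and two nitrogen atoms. C5-N1, C5-N6, N7-C10 and C10-N11 drop to single bonds. N1-N7 and N11-N6 rise to double bonds. C8-N3 is drawn as a double bond, and the ethyl group stays on N3.

What follows is electronic energy at B3LYP-D3(BJ)/def2-SVP in the gas phase wherever nothing else is named, with each barrier counted from the complex of the two partners. The bond orders are of Wiberg's kind, in the IAO basis and the charges are IAO charges.

How long are C8-C5 and C8-C10 at the opening of the stretch in which they change, and where does the energy stand there?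

1% into the stretch of the path in which the bonds change, the electronic energy at B3LYP-D3(BJ)/def2-SVP in the gas phase stands at 9.1 kcal/mol above the complex of the two partners; C8-C5 is 2.69 Å long (bond order 0.05), C8-C10 is 2.64 Å long (0.05).

Where does the transition state lie?

The transition state lies at 51% of the stretch of the path in which the bonds change.

How far have the bonds come at that point?

Judged by how far the bond changes have come at the transition state, 46% on average (under 40% early, over 60% late), the transition state is central; the per cent of the stretch says where it lies on the way, which is another measure.

How high is this saddle point?

The calculation finds a barrier in electronic energy above the complex of the two partners at B3LYP-D3(BJ)/def2-SVP in the gas phase that comes to 22.6 kcal/mol. Beside it stands a barrier in electronic energy above the complex of the two partners at ωB97M-V/def2-TZVP//B3LYP-D3(BJ)/def2-SVP in the gas phase that comes to 23.7 kcal/mol.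

Along the path the bonds change in one stage. On the far side of the transition state, the atoms to look at are again C8, C5 and C10.

74% into the stretch of the path in which the bonds change, the electronic energy at B3LYP-D3(BJ)/def2-SVP in the gas phase stands at 15.5 kcal/mol above the complex of the two partners; C8-C5 is 1.68 Å long (bond order 0.73), C8-C10 is 1.74 Å long (0.69).

At 74% of that stretch the path is not yet at its end: the energy there lies 9.5 kcal/mol above the minimum at the product end of the path. The path closes with a reaction energy in electronic energy between the minima at the two ends of the path at B3LYP-D3(BJ)/def2-SVP in the gas phase that comes to 6.0 kcal/mol.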